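The bonds to make and break sit on the named atoms of this step: `C[CH:9](C)[NH:1][CH2:8][CH:5](N)O>>C[C-:9](C)[NH+:1]=[CH2:8].N[CH2:5]O`. This step is classed by the bonds that change in it: a carbon-hydrogen bond forms, a carbon-carbon bond breaks, a carbon-hydrogen bond breaks and a carbon-nitrogen single bond becomes a double bond; the other members are steps that start from one molecule, taken from two public data sets and computed anew, that share this pattern. The sorting looks at the changing bonds and at which of them share an atom, at nothing beyond in the molecule; the members hold up to 9 non-hydrogen atoms.

C5-H9 has to be made, while C9-H9 and C5-C8 have to be broken. The starting material is a single open-chain molecule, an amino alcohol with a two-carbon backbone. C5 is one end of that backbone: it carries an amino group, a hydroxyl group, one hydrogen and the methylene carbon C8. C8 is bonded to N1, a secondary amine nitrogen that holds one hydrogen. On the other side of N1 stands C9, the central carbon of an isopropyl group, with two methyl groups and the hydrogen H9. Along the chain the atoms run C9, N1, C8, C5, so H9 starts at one end of this stretch and has to end up on the atom at the other end. With C5-C8 broken, the backbone is cut and two molecules come out. One is aminomethanol, in which C5 bears two hydrogens, the former H9 among them, beside its amino and hydroxyl groups. The other is drawn with two formal charges: N1 is positive with a double bond to the methylene carbon C8, and C9 is negative and bears no hydrogen.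

Measured from the minimum at the reactant end of the path, the two barriers share one level, B3LYP-D3(BJ)/def2-SVP, which also gave geometries and harmonic frequencies; the gas counts as ideal, 1 atm, 298.15 K; in this class one molecule passes through the saddle point. Zero-point energy, thermal enthalpy and entropy all change on the way up; the first two changes, and minus the temperature times the third, make the electronic barrier a free energy of activation. -5.4 kcal/mol: that is the correction of this step, whose barrier is 82.0 kcal/mol in electronic energy and 76.6 kcal/mol in free energy. Four in five of 38 counted steps of the class show a correction from -7.3 kcal/mol to -3.7 kcal/mol, median -5.9 kcal/mol; this step's correction lies inside that range. An estimate for a further step of the class: its electronic barrier with 5.9 kcal/mol taken off, give or take 2.2 kcal/mol; at least four counted steps in five bear that out. Checked on this step itself: 76.1 kcal/mol from the rule, 76.6 kcal/mol from the calculation, a distance of 0.5 kcal/mol, inside the margin.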